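The bonds to be made and broken are named by the atom labels of the reaction as drawn: `[N-:8]=[N+:4]=[O:1].CC(=O)OC[CH:9]=[C:5](C)C>>CC(=O)OC[C@@H:9]1[O:1][N:4]=[N:8][C:5]1(C)C`. As drawn, from left to right, this step is a 1,3-dipolar cycloaddition of nitrous oxide to an alkene. Two bonds form: O1-C9 and N8-C5. No bond is broken outright. O1-N4 drops to a single bond, and C9-C5 drops to a single bond. N8-N4 is drawn as a double bond on both sides of the arrow.

One reactant, `[N-:8]=[N+:4]=[O:1]`, is a chain of three atoms with N4 in the middle. N4 bears a formal positive charge, N8 at one end bears a formal negative charge, and O1 at the other end bears no formal charge. N4 is drawn with a double bond to each of its two neighbours. The other reactant, `CC(=O)OC[CH:9]=[C:5](C)C`, is an acetate ester whose alkene carbons are C9 and C5. C9 bears one hydrogen and a methylene group, and that methylene group is joined to the ester oxygen. C5 bears two methyl groups and no hydrogen. The acetate group stands outside the reacting atoms, and none of its bonds changes in the drawing.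

The product, `CC(=O)OC[C@@H:9]1[O:1][N:4]=[N:8][C:5]1(C)C`, holds a new ring of five atoms and no formal charges. Around the ring the atoms run O1, N4, N8, C5, C9. C9 now bears O1, its hydrogen and the methylene group with the acetate, and its configuration is drawn as defined. C5 now bears N8 and both methyl groups.

On geometries from B3LYP-D3(BJ)/def2-SVP throughout: electronic energies in the gas phase, with barriers from the separated molecules. This step's barrier is 30.6 kcal/mol at B3LYP/def2-SVP and 24.6 kcal/mol at B3LYP-D3(BJ)/def2-SVP: it moves by -6.0 kcal/mol. In its class, 75 steps computed alike, the same change comes to -5.7 kcal/mol in the median and to between -6.5 kcal/mol and -4.7 kcal/mol in eight of ten: this step lies inside that span. In eight of ten or more of these steps the class's median, added to the barrier at B3LYP/def2-SVP, gave the barrier at B3LYP-D3(BJ)/def2-SVP to within 1.0 kcal/mol: on a next step of the class computed alike allow for that much. On this step itself 30.6 kcal/mol with the median added gives 24.9 kcal/mol, 0.3 kcal/mol from the 24.6 kcal/mol at B3LYP-D3(BJ)/def2-SVP: within that allowance; taken as it is, the barrier at B3LYP/def2-SVP misses that at B3LYP-D3(BJ)/def2-SVP by 6.0 kcal/mol; this step is itself among the 75 steps counted.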